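Bonds to make, bonds to break: what does `C[N+:2](=[CH2:8])[N-:5]C(=O)C(F)(F)F.CC/[CH:7]=[CH:3]/C>>CC[C@@H:7]1[CH2:8][N:2](C)[N:5](C(=O)C(F)(F)F)[C@H:3]1C` ask for? C8-C7 forms and N5-C3 forms, and these two new bonds tie the methylene end of the dipole to one alkene carbon and the negatively charged nitrogen to the other. Of the double bonds as drawn, C8-N2 drops to a single bond and C7-C3 drops to a single bond. In the product, C7, C8, N2, N5 and C3 stand in one five-membered ring, and the trifluoromethyl group stays on its carbonyl carbon, attached to N5.

The step drawn here, read from left to right, is a 1,3-dipolar cycloaddition of an azomethine imine to an alkene.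

The saddle point has the endo shape, and it and the minima on both sides were optimised at B3LYP-D3(BJ)/def2-SVP. Every other level here is a single point on those geometries. What has to be known? How high is the barrier, and how far does that number differ from one level to the next? Does the reaction energy differ in the same measure? The level is B3LYP-D3(BJ)/def2-SVP in the gas phase, the energies are given in electronic energy and a barrier is counted from the separated molecules, unless something else is named.

Take the differences before the values. When only the basis set is exchanged, going from B3LYP-D3(BJ)/def2-SVP to B3LYP-D3(BJ)/6-31G(d)//B3LYP-D3(BJ)/def2-SVP, in electronic energy in the gas phase, moves the barrier, counted from the separated molecules, by 0.7 kcal/mol: the two values count as about the same. With the basis set of the geometry kept and the functional exchanged, going from B3LYP-D3(BJ)/def2-SVP to B3LYP/def2-SVP//B3LYP-D3(BJ)/def2-SVP, in electronic energy in the gas phase, raises the barrier, counted from the separated molecules, by 10.1 kcal/mol. With the functional and the basis set both exchanged, going from B3LYP-D3(BJ)/def2-SVP to B3LYP/6-31G(d)//B3LYP-D3(BJ)/def2-SVP, in electronic energy in the gas phase, raises the barrier, counted from the separated molecules, by 9.4 kcal/mol. Another functional with another basis set remains to be tried, and going from B3LYP-D3(BJ)/def2-SVP to M06-2X/6-311+G(d,p)//B3LYP-D3(BJ)/def2-SVP, in electronic energy in the gas phase, raises the barrier, counted from the separated molecules, by 5.2 kcal/mol.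

A sceptic still asks for the values themselves. The calculation starts from a 5.8 kcal/mol barrier at B3LYP-D3(BJ)/def2-SVP in the gas phase, in electronic energy, above the separated molecules. Beside it stands a 5.1 kcal/mol barrier at B3LYP-D3(BJ)/6-31G(d)//B3LYP-D3(BJ)/def2-SVP in the gas phase, in electronic energy, above the separated molecules. The next value is a 15.9 kcal/mol barrier at B3LYP/def2-SVP//B3LYP-D3(BJ)/def2-SVP in the gas phase, in electronic energy, above the separated molecules. Then comes a 15.2 kcal/mol barrier at B3LYP/6-31G(d)//B3LYP-D3(BJ)/def2-SVP in the gas phase, in electronic energy, above the separated molecules. The row closes with an 11.0 kcal/mol barrier at M06-2X/6-311+G(d,p)//B3LYP-D3(BJ)/def2-SVP in the gas phase, in electronic energy, above the separated molecules.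

What of the far end of the step, where the ring is a finished molecule? How much energy lies between the two sides? The product side comes out with a -46.7 kcal/mol reaction energy at B3LYP-D3(BJ)/def2-SVP in the gas phase, in electronic energy, between the separate, relaxed molecules of the two sides. Beside it stands a -46.6 kcal/mol reaction energy at B3LYP-D3(BJ)/6-31G(d)//B3LYP-D3(BJ)/def2-SVP in the gas phase, in electronic energy, between the separate, relaxed molecules of the two sides. The next value is a -36.8 kcal/mol reaction energy at B3LYP/def2-SVP//B3LYP-D3(BJ)/def2-SVP in the gas phase, in electronic energy, between the separate, relaxed molecules of the two sides. Then comes a -36.6 kcal/mol reaction energy at B3LYP/6-31G(d)//B3LYP-D3(BJ)/def2-SVP in the gas phase, in electronic energy, between the separate, relaxed molecules of the two sides. The row closes with a -48.5 kcal/mol reaction energy at M06-2X/6-311+G(d,p)//B3LYP-D3(BJ)/def2-SVP in the gas phase, in electronic energy, between the separate, relaxed molecules of the two sides.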